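`C[C:1]#[N+:6][C-:2](C1CC1)[C:7](C)=[O:8]>>C[c:1]1[n:6][c:2](C2CC2)[c:7](C)[o:8]1`

`C[C:1]#[N+:6][C-:2](C)[C:7](C)=[O:8]>>C[c:1]1[n:6][c:2](C)[c:7](C)[o:8]1`

Read from left to right, both reactions drawn here are of one class: each is a ring closure of a C-acyl nitrile ylide to an oxazole.

One change separates the two structures: the group on C2 is a cyclopropyl ring in the cyclopropyl member and a methyl group in the methyl member. Everything else is identical. Each reactant is an open chain. C1 carries a methyl group and is triple-bonded to N6, which bears the formal plus charge. N6 is bonded to C2, which bears the formal minus charge. C2 also carries an acetyl group, made up of C7, its methyl group and the carbonyl oxygen O8. Closure joins the two chain ends: C1-O8 forms, and that is the one new bond; nothing breaks. In the same step C7-O8 drops to a single bond, C1-N6 drops to a double bond and C2-C7 rises to a double bond. The five ring atoms are C1, N6, C2, C7 and O8. Note for later: the varied group is on neither end of the new bond. Its atom C2 stands two bonds from O8 and two from C1, and it is one end of C2-C7. Each product is a neutral oxazole with methyl groups on C1 and C7; C2 keeps the cyclopropyl ring or the methyl group.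

The energies at both levels rest on the geometries optimised at B3LYP-D3(BJ)/def2-SVP; the kind of energy and the medium stay the same throughout: electronic energy, in the gas phase; the two barriers have the same kind of zero: the reactant at its lowest located minimum; no lower barrier is named where the two lie within 1.0 kcal/mol.

The cyclopropyl member's barrier stands at 4.0 kcal/mol and the methyl member's at 2.6 kcal/mol at B3LYP/def2-SVP; the gap is 1.4 kcal/mol, and the lower barrier is the methyl member's.

At B3LYP-D3(BJ)/def2-SVP, the cyclopropyl member has a barrier of 3.7 kcal/mol and the methyl member one of 2.1 kcal/mol: the two lie 1.6 kcal/mol apart, and the methyl member has the lower barrier.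

From B3LYP/def2-SVP to B3LYP-D3(BJ)/def2-SVP the cyclopropyl member's barrier moves by -0.3 kcal/mol and the methyl member's by -0.5 kcal/mol: the gap (the methyl member's barrier less the cyclopropyl member's) goes from -1.4 kcal/mol to -1.6 kcal/mol and so moves by 0.2 kcal/mol.

Taking the counted pairs of the class together, 39 pairs of 40 reactions, the same change of level moves a barrier by 0.5 kcal/mol in the median and a pair's gap by 0.2 kcal/mol, sizes without sign; eight of ten gaps move by 0.4 kcal/mol or less; among the 16 pairs with a called gap at B3LYP/def2-SVP the order is the same at B3LYP-D3(BJ)/def2-SVP for 16, the other way round for none and too close to call for none; this pair is among those counted.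

Should a further pair of this class come up, the gap at B3LYP-D3(BJ)/def2-SVP is usually found within 0.4 kcal/mol of the gap at B3LYP/def2-SVP; the barriers themselves move at least twice as far: 0.5 kcal/mol in the median against 0.2 kcal/mol; how true either level is lies outside these numbers.

Here the gap moves by 0.2 kcal/mol, which is within the allowance of 0.4 kcal/mol; the methyl member has the lower barrier at B3LYP/def2-SVP and at B3LYP-D3(BJ)/def2-SVP alike: the order holds.

How often such an estimate holds was counted on some computed cases of the class; for further cases it may hold less often.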